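`N#C[C@@H:7]1[C:6](=O)[CH:1]=[C:9]1c1ccccc1`

Start with the groups, and take them atom by atom. A cyano group and a hydrogen sit on C7, a phenyl group sits on C9, C6 carries a carbonyl oxygen, and C1 carries one hydrogen. Write the reaction out: `N#C[C@@H:7]1[C:6](=O)[CH:1]=[C:9]1c1ccccc1>>N#C/[CH:7]=[C:9](/c1ccccc1)[CH:1]=[C:6]=O`. The step drawn here, read from left to right, is an electrocyclic ring opening of a cyclobutenone to a vinylketene.

What does the molecule on the left look like? You have a four-membered ring of C6, C7, C9 and C1. Walk round it and you meet C7, a saturated carbon with the cyano group; then C6, the carbonyl carbon; then C1 with its hydrogen; then C9 with the phenyl group. C1 and C9 share the ring's double bond, and C9 is bonded back to C7. The carbonyl carbon therefore has two ring neighbours, C1 and C7, and the phenyl-bearing alkene carbon is bonded to the cyano-bearing carbon.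

Which bond is lost? C6-C7 breaks, the single bond between the carbonyl carbon and the carbon with the cyano group. That is the one bond that breaks, and no new bond joins two atoms that were apart. What happens to the other three ring bonds? C6-C1 rises to a double bond, C9-C7 rises to a double bond, and C1-C9 drops to a single bond.

And what do you have on the right? An open chain, an isomer of the reactant: C6 now bears two double bonds, one to its oxygen and one to C1, and C7, with its cyano group and hydrogen, is an alkene carbon double-bonded to C9, which bears the phenyl group. Geometries from B3LYP-D3(BJ)/def2-SVP; on them electronic energies in the gas phase, barriers from the minimum at the reactant end of the path. At B3LYP-D3(BJ)/def2-SVP this step's barrier is 21.1 kcal/mol, at ωB97M-V/def2-TZVP 24.0 kcal/mol: a move by +2.9 kcal/mol. The 91 steps of its class computed alike show +4.1 kcal/mol in the median for that change, eight of ten between +2.9 kcal/mol and +5.2 kcal/mol: this step lies at the lower edge of that span. For a next step of this class computed alike: add the class's median to the barrier at B3LYP-D3(BJ)/def2-SVP and allow for 1.2 kcal/mol: so near the sum came to the barrier at ωB97M-V/def2-TZVP in eight of ten or more of these steps. On this step itself 21.1 kcal/mol with the median added gives 25.2 kcal/mol, 1.2 kcal/mol from the 24.0 kcal/mol at ωB97M-V/def2-TZVP: within that allowance.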